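Across this step every bond stays in place, and start and end carry the same drawing. Case A, `C1C(NC(c2[c:6]([CH2:5]C)[c:4](-[n:9]3[c:7]([CH3:10])cc[c:2]3[CH3:12])[n:8]([n:3]2)-[c:1]2c(cc(c[cH:11]2)Cl)Cl)=O)CCCC1`, holds a pyrrole ring on a pyrazole through N9-C4. Case B, `CCCc1[n:16][c:17](-[n:19]2[c:18](cc[c:13]2[CH3:14])C)[c:15](CO)n1Cc1ccc(-c2c(-c3n[nH]nn3)cccc2)cc1`, holds a pyrrole ring on an imidazole through N19-C17. Each shows the passage of two linked aromatic rings through one plane. In both drawings the axis leaves a pyrrole nitrogen and meets a ring carbon that stands beside a ring nitrogen of the partner. The partners part ways in their nitrogens: N3 and N8 are bonded to each other in the pyrazole, whereas in the imidazole N16 and the other ring nitrogen lie on either side of the carbon bearing the propyl chain. The outlying groups differ as well: case A carries a cyclohexyl amide on the pyrazole carbon next to N3, and case B carries a tetrazole-bearing biphenyl arm through a methylene on the ring nitrogen bonded to C15. A neural network potential named OrbMol v2 produced structures and energies. Of the four atoms beside the axis of case A, C7 bears a methyl group, C2 bears a methyl group, N8 bears an aryl ring and C6 bears a methylene carbon. The methylene carbon on C6 belongs to an ethyl group, and the aryl ring on N8 holds a chlorine atom on a carbon next to C1. In the flat form of case A C7 lines up with C6, and C2 with N8. At the transition state the twist of one ring against the other of case A comes to 10°; it is about 80° in the form it leaves and about 70° in the form it reaches. At the saddle point the torsion C7-N9-C4-N8 of case A comes to -176°. Where C7 of case A passes C6, the nearest approach is H10···H5 at 1.91 Å. At the saddle point, where C2 of case A meets N8, H12···C1 is down to 2.49 Å. In the form it leaves N9-C4 of case A is 1.40 Å, at the transition state 1.42 Å, in the form it reaches 1.40 Å. At the transition state the angle N9-C4-C6 of case A comes to 132°; it is 131° in the form it leaves and 129° in the form it reaches. The group joined through N8-C1 of case A turns as well. The imidazole presents a different edge to its pyrrole. Next to the axis of case B, C13 bears a methyl group, C18 bears a methyl group, C15 bears a methylene carbon and N16 is bare. The methylene carbon on C15 belongs to a hydroxymethyl group. At the transition state C13 of case B faces N16 and C18 faces C15. At the saddle point the twist of one ring against the other of case B comes to 4°; it is about 75° in the form it leaves and about 70° in the form it reaches. On the edge where C13 of case B faces N16, the closest contact at the transition state is H14···N16 at 2.51 Å. Counting starts at the first minimum, in gas-phase electronic energy. The calculation gives a barrier of 37.6 kcal/mol for case A and a barrier of 16.2 kcal/mol for case B. One starting conformer of each molecule was followed. Each path runs from the form it leaves across the transition state to the form it reaches. The potential was trained to match ωB97M-V with def2-TZVPD. End minus start of case A is 0.9 kcal/mol, too little to call one the lower. The end minus the start of case B comes to 0.0 kcal/mol, and the two count as level. From case B to case A the barrier goes up by 21.4 kcal/mol. That comparison sets the pyrazole, with its aryl ring on N8, beside the imidazole, with N16 in the same place. These are different molecules, so a gap in barrier need not come from the axis alone. The groups around each axis sit on different rings in the two cases. A single way over the top was computed per molecule, and more may exist.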